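Let us put the reaction on the board: `C/[CH:2]=[CH:5]\[CH:1]=[CH2:8].C1COC([CH:9]=[O:3])O1>>C[C@@H:2]1[CH:5]=[CH:1][CH2:8][O:3][C@@H:9]1C1OCCO1`. The diene is `[CH2:8]=[CH:1]/[CH:5]=[CH:2]\C`, its partner is the aldehyde `[O:3]=[CH:9]C1OCCO1`, and in the other member the aldehyde is `CC(=O)OC[CH:9]=[O:3]`. We read the labels off the drawing. C2 carries the methyl group and C8 is the methylene end of the diene, while C9 and O3 are the carbonyl carbon and its oxygen. Two bonds form, C2-C9 and C8-O3, so a ring of six atoms closes, and C9-O3, C1-C8 and C2-C5 drop to single bonds while C1-C5 rises to a double bond. What we vary sits directly on C9, an atom that gains a bond. In one member C9 carries a 1,3-dioxolan-2-yl group, a ring carbon with two oxygens on it. In the other it carries an acetoxymethyl group, a methylene whose one oxygen belongs to an ester.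

What would a forecaster make of these structures? The forecaster reasoned that two oxygens on the carbon next to C9 would pull electron density from the carbonyl and make it more electrophilic. The empty orbital of that carbonyl should then lie lower and bond more strongly with the filled orbital of the diene. It expected the single ester oxygen of the acetoxymethyl group to pull more weakly. The forecaster concluded that the 1,3-dioxolan-2-yl member should have the lower barrier and it guessed the size of the gap.

Energies are given in electronic energy at ωB97M-V/def2-TZVP//B3LYP-D3(BJ)/def2-SVP in the gas phase and a barrier is counted from the separated molecules, unless something else is named. The members are compared by their exo transition states, and the endo ones are left out. The blind forecast that the 1,3-dioxolan-2-yl member would have the lower barrier holds: the barrier in electronic energy above the separated molecules at ωB97M-V/def2-TZVP//B3LYP-D3(BJ)/def2-SVP in the gas phase for the 1,3-dioxolan-2-yl member, 26.6 kcal/mol, is lower than that for the acetoxymethyl member, 30.1 kcal/mol. As for the size of the gap, the blind forecast of 1.5 kcal/mol for the gap by which the 1,3-dioxolan-2-yl member would lie below the other, both barriers taken in electronic energy above the separated molecules at ωB97M-V/def2-TZVP//B3LYP-D3(BJ)/def2-SVP in the gas phase, came out 2.0 kcal/mol too small, which counts as a hit. Going from the acetoxymethyl group to the 1,3-dioxolan-2-yl group on C9, the barrier in electronic energy above the separated molecules at ωB97M-V/def2-TZVP//B3LYP-D3(BJ)/def2-SVP in the gas phase of the 1,3-dioxolan-2-yl member lies 3.5 kcal/mol below that of the acetoxymethyl member. Beside these barriers we write a second pair, and the barrier in electronic energy above the separated molecules at B3LYP-D3(BJ)/def2-SVP in the gas phase for the 1,3-dioxolan-2-yl member, 20.3 kcal/mol, is lower than that for the acetoxymethyl member, 24.2 kcal/mol.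

Now we turn to the two saddle points and take the bonds one at a time. The varied group sits on C9. The next bond to ask about is C2-C9, the new bond at that carbon. Measuring it on both structures, we note that C2-C9 at the transition state of the acetoxymethyl member, 2.08 Å, is longer than that bond at the transition state of the 1,3-dioxolan-2-yl member, 2.02 Å. We then walk round the ring to the oxygen of the carbonyl, where C8-O3 forms. There, C8-O3 at the transition state of the acetoxymethyl member, 2.03 Å, is shorter than that bond at the transition state of the 1,3-dioxolan-2-yl member, 2.09 Å.

Bond orders are Wiberg bond orders in the IAO basis, at B3LYP-D3(BJ)/def2-SVP. With that in hand, we ask how far the forming bonds have come, and the mean share of their change in bond order that the two forming bonds have made at the transition state of the acetoxymethyl member, 42%, and that at the transition state of the 1,3-dioxolan-2-yl member, 42%, are about the same. How evenly do the two of them change? The synchronicity at the transition state of the 1,3-dioxolan-2-yl member, 0.83, is smaller than that at the transition state of the acetoxymethyl member, 0.90. Where do the saddle points sit along the path? The transition state is central in both members. We go on to the products of the two reactions. The reaction energy in electronic energy between the separate, relaxed molecules of the two sides at ωB97M-V/def2-TZVP//B3LYP-D3(BJ)/def2-SVP in the gas phase for the 1,3-dioxolan-2-yl member, -30.6 kcal/mol, is lower than that for the acetoxymethyl member, -28.3 kcal/mol.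

Does the C8-O3 distance at the transition state go along with the barrier in this pair?

In this pair the lower barrier in electronic energy above the separated molecules at ωB97M-V/def2-TZVP//B3LYP-D3(BJ)/def2-SVP in the gas phase goes with the longer C8-O3 distance at the transition state.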